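`O=[N+]([O-])c1ccc([N+:6]([CH-:5][CH:8]=[CH2:1])=[CH2:2])cc1`

N6 of the reactant carries a phenyl ring with a nitro group para to N6, and the same nitrogen stands between the two carbons next to it in the reacting chain, a methylene carbon, C2, and a methine carbon, C5, as drawn in `O=[N+]([O-])c1ccc([N+:6]([CH-:5][CH:8]=[CH2:1])=[CH2:2])cc1>>O=[N+]([O-])c1ccc([N:6]2[CH:5]=[CH:8][CH2:1][CH2:2]2)cc1`. The step drawn here, read from left to right, is a 1,5-electrocyclisation of a C-vinyl azomethine ylide.

The reactant is an open chain of five atoms, C2, N6, C5, C8 and C1, with a methylene carbon at each end. As drawn, N6 bears the formal positive charge and is doubly bonded to C2, which carries two hydrogens and no other substituent. C5 bears the formal negative charge and one hydrogen, and is singly bonded to N6 and to C8. C8 carries one hydrogen and is doubly bonded to C1, the terminal methylene carbon of the vinyl group. The aryl ring stands on N6 outside the chain, and neither that ring nor its nitro group has a bond that changes as drawn. The two ends of the chain are joined: the C2-C1 bond forms. In the same step N6-C2 drops to a single bond, C8-C1 drops to a single bond, and C5-C8 rises to a double bond. One bond forms and none breaks, and each hydrogen stays on its carbon. The product is a five-membered ring with the formal charges of N6 and C5 gone: N6 bears the aryl group and is bonded to C5 of the new double bond, and C1 and C2 are methylene carbons joined by the new bond.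

On geometries from B3LYP-D3(BJ)/def2-SVP throughout: electronic energies in the gas phase, with barriers from the reactant at its lowest located minimum. Between B3LYP-D3(BJ)/def2-SVP and ωB97M-V/def2-TZVP this step's barrier moves by -1.2 kcal/mol: from 8.0 kcal/mol to 6.8 kcal/mol. Of its class 49 steps are computed alike: for them that move has a median of -1.6 kcal/mol, and eight of ten lie between -1.9 kcal/mol and -0.7 kcal/mol: this step lies inside that span. What to allow for on a next step of this class computed alike: 0.9 kcal/mol around the barrier at B3LYP-D3(BJ)/def2-SVP with the class's median added, as in eight of ten or more of these steps. For this step too the sum came within the allowance: 6.4 kcal/mol, 0.4 kcal/mol from its barrier at ωB97M-V/def2-TZVP; with nothing added the two barriers lie 1.2 kcal/mol apart; this step is one of the 49 steps counted.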